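The ring of atoms in which the bonds change has six members at the saddle point of the step `N#C/[CH:1]=[CH:3]/[CH:8]=[CH2:6].COC(=O)[C:2]#[C:4]C>>COC(=O)[C:2]1=[C:4](C)[C@H:1](C#N)[CH:3]=[CH:8][CH2:6]1`. Four of its atoms, C1, C3, C8 and C6, are the diene carbons of `[CH2:6]=[CH:8]/[CH:3]=[CH:1]/C#N`, and the cyano group stands on C1. The other two, C2 and C4, are the alkyne carbons of `C[C:4]#[C:2]C(=O)OC`; the ester group stands on C2 and a methyl group on C4. Reading the product against the reactants, C6-C2 forms and C1-C4 forms. C8-C3 rises to a double bond, while C6-C8 and C3-C1 each drop to a single bond and C2-C4 drops from a triple to a double bond.

As drawn, from left to right, this step is a Diels-Alder reaction with an alkyne as the dienophile. Turning an acyl group about its bond to the alkyne carbon can give more than one saddle point, and only one of them is given here, so its barrier is not shown to be the lowest; in a check of twelve reactions of ester and ketone alkynes (b3lyp-d3bj with def2-svp, three starts each, one group turned) two or three were found, the next about as high as the lowest on ten.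

How high is the barrier of this one saddle point, and how far does its number differ from level to level? The saddle point and the minima on both sides were optimised at B3LYP-D3(BJ)/def2-SVP, and each of the three other levels is a single point on those structures. From here on, unless the sentence names something else, read every energy as electronic energy at B3LYP-D3(BJ)/def2-SVP in the gas phase and every barrier as measured from the separated molecules.

What does the geometry's own level give for the climb? The calculation arrives at a 15.3 kcal/mol barrier at B3LYP-D3(BJ)/def2-SVP in the gas phase, in electronic energy, above the separated molecules.

What do the three single points give for the same saddle point? The first yields a 17.9 kcal/mol barrier at M06-2X/6-31G(d)//B3LYP-D3(BJ)/def2-SVP in the gas phase, in electronic energy, above the separated molecules. The second yields a 20.9 kcal/mol barrier at ωB97M-V/def2-TZVP//B3LYP-D3(BJ)/def2-SVP in the gas phase, in electronic energy, above the separated molecules. The third yields a 22.6 kcal/mol barrier at ωB97X-D/def2-TZVP//B3LYP-D3(BJ)/def2-SVP in the gas phase, in electronic energy, above the separated molecules.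

Where does the product stand against the reactants? The geometry's own level has a -59.7 kcal/mol reaction energy at B3LYP-D3(BJ)/def2-SVP in the gas phase, in electronic energy, between the separate, relaxed molecules of the two sides. The first single point has a -63.7 kcal/mol reaction energy at M06-2X/6-31G(d)//B3LYP-D3(BJ)/def2-SVP in the gas phase, in electronic energy, between the separate, relaxed molecules of the two sides. The second has a -60.0 kcal/mol reaction energy at ωB97M-V/def2-TZVP//B3LYP-D3(BJ)/def2-SVP in the gas phase, in electronic energy, between the separate, relaxed molecules of the two sides. The third has a -58.1 kcal/mol reaction energy at ωB97X-D/def2-TZVP//B3LYP-D3(BJ)/def2-SVP in the gas phase, in electronic energy, between the separate, relaxed molecules of the two sides.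

How far does each single-point barrier lie from the number at the geometry's own level? For the first single point, set against B3LYP-D3(BJ)/def2-SVP, M06-2X/6-31G(d)//B3LYP-D3(BJ)/def2-SVP raises the barrier, counted from the separated molecules, by 2.6 kcal/mol; both barriers are in electronic energy in the gas phase. For the second, set against B3LYP-D3(BJ)/def2-SVP, ωB97M-V/def2-TZVP//B3LYP-D3(BJ)/def2-SVP raises the barrier, counted from the separated molecules, by 5.6 kcal/mol; both barriers are in electronic energy in the gas phase. And for the third, set against B3LYP-D3(BJ)/def2-SVP, ωB97X-D/def2-TZVP//B3LYP-D3(BJ)/def2-SVP raises the barrier, counted from the separated molecules, by 7.3 kcal/mol; both barriers are in electronic energy in the gas phase.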